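The ring of atoms in which the bonds change in `C/[CH:1]=[N+:9](/C)[O-:3].C[C:5]#[C:2]CC#N>>C[C@H:1]1[N:9](C)[O:3][C:2](CC#N)=[C:5]1C` has five members: C1, N9 and O3 of the nitrone, and C2 and C5 of the alkyne. In the nitrone, C1 carries one hydrogen and a methyl group and is doubly bonded to N9. N9 carries a formal positive charge, a methyl group and O3, and O3 has a formal negative charge. The alkyne has a methyl group on C5, and on C2 it has a methylene group that ends in a cyano group. Two bonds form: C1 and C5 join in the new carbon-carbon bond C1-C5, and O3 and C2 join in the new carbon-oxygen bond O3-C2. In the same step C1-N9 drops to a single bond, C5-C2 goes from a triple to a double bond, and the formal charges on N9 and O3 disappear. The product is a neutral ring in which C1 is a saturated stereocentre, N9 a neutral nitrogen and O3 the link between N9 and C2. For this reaction's class there is a card (a summary in numbers, counted over reactions of one class), made from 57 reactions that we computed ourselves; as drawn, each is a 1,3-dipolar cycloaddition of a nitrone to an alkyne; all of them pair a nitrone with a disubstituted alkyne. Measured from the separated molecules, every barrier here is an electronic energy at ωB97M-V/def2-TZVP//B3LYP-D3(BJ)/def2-SVP in the gas phase. The barriers on the card centre on a median of 12.0 kcal/mol and, for eight of ten, stay between 6.5 kcal/mol and 14.5 kcal/mol. The card's test on itself: each member is left out in turn and given the median of the others; the mean absolute error is 2.3 kcal/mol, and 61% of the estimates lie within two kcal/mol. Left out in its turn, this reaction is given 11.9 kcal/mol. The barrier that the calculation finds for this reaction is 13.8 kcal/mol. This barrier lies inside the span in which eight of ten of the card's barriers lie. By 1.9 kcal/mol the estimate is too low: a miss about as large as the card's mean error, 2.3 kcal/mol. At the saddle point, for C1-C5 eight of ten of the card's reactions have 2.07 Å to 2.28 Å, the card estimates 2.20 Å, and the calculation gives 2.22 Å; for O3-C2 eight of ten of the card's reactions have 2.02 Å to 2.32 Å, the card estimates 2.12 Å, and the calculation gives 2.11 Å.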